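A: Which bonds change in this step, `[Rh+2:6]<-1<-2<-3<-4(<-[cH]5[cH-]4[cH]1[cH]3[cH]25)([O:2]C(=[O:4])C)<-[n:3]1c(C2CC2)nc(cc1-c1[cH:1]cccc1)[C@H](O)CO>>[Rh+2:6]<-1<-2<-3<-4<-5(<-[cH]6[cH]5[cH-]4[cH]3[cH]26)([c:1]2ccccc2-c2[n:3]1c(C1CC1)nc([C@H](O)CO)c2)<-[O:2]=C(C)[OH:4]`?

B: As drawn, Rh6-C1 and H1-O4 form, and C1-H1 breaks.

A: What kind of event is that?

B: The step is a metalation of an aromatic carbon by rhodium, with the proton passed to a bound carboxylate.

A: Where do the numbers come from?

B: The origin of the energies and coordinates is OrbMol v2 (a neural network potential).

A: What sits on the metal?

B: The ligands of Rh6 at the start include cyclopentadienyl and acetate. Rh6 also holds N3 of a pyrimidine ring, and that ring carries a cyclopropyl group, a diol side chain and a phenyl ring. C1 belongs to the phenyl ring, next to the carbon joined to the pyrimidine, and it carries H1. O2 is the acetate oxygen on Rh6, and O4 is its carbonyl partner.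

A: How do I read the marks around the metal?

B: Arrows in the drawing mark ligand atoms that lend electrons to the metal, and arrows from neighbouring carbons stand together for one side-on hold.

A: What does the drawing leave out at the start?

B: At the start C1 is within reach of Rh6, a contact that is not drawn.

A: Which form counts as the start, and what is the overall charge?

B: The start is the form with one arm of the carboxylate free, and the cost of getting there from the chelate is left out. The system carries one positive charge, and no counterion was included.

A: How does the shape run across the three points?

B: Rh6-C1 comes to 2.20 Å at the top, against 2.49 Å at the outset and 2.02 Å at the finish. At the outset C1-H1 is 1.09 Å, at the top 1.28 Å. At the top H1-O4 is 1.39 Å, at the finish 0.98 Å. The angle C1-H1-O4 is 167° at the top.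

A: And the atoms around the metal?

B: Rh6-N3 moves from 2.10 Å through 2.10 Å at the top to 2.09 Å. Rh6-O2 passes from 2.02 Å through 2.06 Å at the top to 2.14 Å. The angle N3-Rh6-C1 is 78° at the top and 79° at the finish. At the top the angle O2-Rh6-C1 comes to 101°. At the finish Rh6, N3 and C1 share one chelate ring, the acid stays on Rh6 through O2, and the cyclopentadienyl ring remains in place.

A: And the energies?

B: OrbMol v2 approximates ωB97M-V/def2-TZVPD; a small network trained at this level on like steps corrected its electronic energies. Zero-point energy is not part of the electronic energies, while a hydrogen moves in this step. The measure is gas-phase electronic energy, from the first minimum. The path passes over a saddle point 5.3 kcal/mol above the start. The path was followed from one initial conformer.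

A: Where does it end?

B: The step ends 15.7 kcal/mol below its start. The same profile gives 21.0 kcal/mol for the reverse step.

A: How far does the calculation reach?

B: Just this one step of the cycle was computed.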